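What could the forecaster see, and what was hidden from it? It had the two drawn structures, the list of bonds that change, the method and the medium. It had no energy, no length and no bond order from the calculation.

The drawn structures say this. The reactant `N[n:6]1[n:3][cH:5][n:2][cH:9]1` is a five-membered ring of three nitrogen and two carbon atoms, with an amino group outside the ring on N6. The product `N/[N:6]=[N:3]/[CH:5]=[N+:2]=[CH-:9]` is an open chain. N6-C9 breaks, and no bond forms in exchange. In the chain N6-N3 rises to a double bond, N2 carries a formal positive charge and C9 a formal negative one.

From this the forecaster reasoned that the ring would give up its cyclic stabilisation and one bond with nothing in return. It expected the open chain to be a costly, charge-separated species. It thought that the amino group on N6 could help the nitrogen end of the chain somewhat, while the carbon end at C9 would be poorly supported. The forecaster judged that nothing weakens the ring bond beforehand. The barrier should then be a demanding one. The forecaster inferred that the saddle point would lie close to the product side, with the breaking bond stretched and the remaining bonds already reorganised toward the chain.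

What has to be known to test this? To begin with, the geometry of the one bond that breaks. The optimised structures have N6-C9 measuring 1.36 Å at the reactant end of the path and N6-C9 measuring 2.57 Å at the transition state. On that distance, the forecast of 2.10 Å for N6-C9 is 0.47 Å shorter than the calculated value.

A length alone does not say what remains of a bond, and the next question is how the bonding is counted. Throughout, bond orders are Wiberg bond orders in the IAO basis and charges are IAO charges, at B3LYP-D3(BJ)/def2-SVP. The saddle point, where the reacting atoms form a ring of five atoms, shows a bond order of 0.20 for N6-C9 at the transition state, and N6-C9 has covered 90% of the way to its product bond order. What of the neighbouring bonds? The analysis gives a bond order of 1.99 for C9-N2, a bond order of 1.19 for C5-N3 and a bond order of 1.61 for N6-N3. How does the charge at the two ends of the broken bond respond? At the carbon end there is 0.05 e on C9 at the reactant end of the path and -0.12 e on C9 at the transition state. At the nitrogen end there is 0.10 e on N6 at the reactant end of the path and -0.05 e on N6 at the transition state. As to the course of the path, the path has a single stage. Where along it does the saddle point stand? The blind forecast that the transition state would be late holds: this is a late transition state.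

The remaining question is how high the climb is, and it needs a convention: unless something else is named, an energy here is an electronic energy at M06-2X/def2-TZVP on geometries from B3LYP-D3(BJ)/def2-SVP in the gas phase, and a barrier is counted from the minimum at the reactant end of the path. The open chain lies at a reaction energy of 70.3 kcal/mol in electronic energy between the minima at the two ends of the path at M06-2X/def2-TZVP//B3LYP-D3(BJ)/def2-SVP in the gas phase. For the ring opening the calculation finds a barrier of 73.5 kcal/mol in electronic energy above the minimum at the reactant end of the path at M06-2X/def2-TZVP//B3LYP-D3(BJ)/def2-SVP in the gas phase. Set against this number, the blind forecast of 56.0 kcal/mol for the barrier in electronic energy above the minimum at the reactant end of the path at M06-2X/def2-TZVP//B3LYP-D3(BJ)/def2-SVP in the gas phase lies 17.5 kcal/mol under the calculated value.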